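The reactant `C=[C:7](O)[O:6][C:8](C(C)N)=[CH2:4]` is a divinyl ether in which the oxygen O6 joins two substituted alkene carbons. C7 carries a hydroxyl group and a terminal methylene group. C8 carries the methylene carbon C4 as its double-bond partner and, as its other substituent, a carbon bearing a methyl and an amino group. In the product `C=[C:7](O)[CH2:4][C:8](C(C)N)=[O:6]` the same atoms are arranged differently. The bond C7-O6 breaks and the bond C7-C4 forms. C8-O6 rises to a double bond, and C8-C4 drops to a single bond. The hydroxyl-bearing alkene unit at C7 is drawn unchanged on both sides, as is the amino-bearing side chain on C8. The reacting atoms C7, O6, C8 and C4 form a ring of four atoms at the transition state.

From the structures alone, the forecaster reasoned that too few atoms would lie between the two termini for a roomier cyclic arrangement. It reasoned that a tight four-membered ring should therefore be required, and that a shift of this kind would be orbitally disfavoured. The forecaster expected the hydroxyl group on C7 to help that carbon tolerate developing partial charge, and it thought that this would keep the cost from being greater. The side chain on C8 was thought to be a spectator. On geometry, the forecaster pictured the migrating carbon roughly equidistant between O6 and C4. The forecaster judged that the breaking bond would be long against its single-bond length while the forming bond would still be distant from a full single bond, so that the cleavage should be the more advanced of the two in bond-order terms.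

The geometry of the saddle point comes next, where the calculation gives lengths of 2.25 Å for C7-C4 and 1.93 Å for C7-O6 at the transition state. On the forming bond: the forecast of 2.00 Å for C7-C4 was 0.25 Å too short. On the breaking bond: the forecast of 1.90 Å for C7-O6 was 0.03 Å too short, which counts as a hit.

How far has each bond changed in this one picture? For what follows, the bond orders are of Wiberg's kind, in the IAO basis and the charges are IAO charges, at B3LYP-D3(BJ)/def2-SVP on the data set's geometries. The calculation gives C7-C4 with a bond order of 0.31 at the transition state and C7-O6 with a bond order of 0.40. Expressed as shares of the whole change, C7-C4 stands at 31% of its change in bond order, and C7-O6 stands at 61% of its change in bond order. On the comparison of the two: the blind forecast that C7-O6 would be further along than C7-C4 at the transition state holds: at the transition state, C7-O6 is further along than C7-C4. The two bonds of the enol ether unit that are redrawn appear as C8-O6 with a bond order of 1.36 at the transition state and C8-C4 with a bond order of 1.43. Where does the charge sit in the four-membered ring? The calculation places 0.38 e on C7, with -0.47 e on O6 and -0.47 e on C4. The calculation also gives a synchronicity of 0.67 at the transition state. On the position of the saddle point between the two sides: on average the two forming and breaking bonds stand at 46% of their change in bond order at the transition state, and the saddle point is central.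

The remaining question is what this arrangement costs in energy. For the energies, the level is B3LYP-D3/TZVP in the gas phase and the energies are given in electronic energy, unless something else is named; a barrier is counted from the reactant as the data set optimised it on its own. Bond orders and charges are ours, at B3LYP-D3(BJ)/def2-SVP on the geometries of the RGD1 data set; the energies are that set's own, at B3LYP-D3/TZVP; the set assigned the saddle point to this reaction with a trained classifier, and it reports no path followed from it at a DFT level. The calculation gives a 68.4 kcal/mol barrier in electronic energy at B3LYP-D3/TZVP in the gas phase (above the reactant as the data set optimised it on its own). On this height: the blind forecast of 38.0 kcal/mol for the barrier in electronic energy at B3LYP-D3/TZVP in the gas phase (above the reactant as the data set optimised it on its own) was 30.4 kcal/mol too low. For the two sides set against each other, the calculation gives a -19.4 kcal/mol reaction energy in electronic energy at B3LYP-D3/TZVP in the gas phase (between the molecules of the two sides, each as the data set optimised it on its own). For the back reaction the calculation gives a reverse barrier of 87.9 kcal/mol in electronic energy at B3LYP-D3/TZVP in the gas phase (above the product as the data set optimised it on its own).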